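Let us take this case slowly, starting from the drawings. The first partner is `CC(=O)[N-:5][N+:2](C)=[CH2:9]`. You see a methylene end, C9, doubly bonded to N2, which carries a methyl group and a formal positive charge. Next to N2 sits N5, which carries the formal negative charge and an acetyl group. The second partner is `C[C:1]#[C:8]Br`, an alkyne whose two triple-bonded carbons differ in what they carry: C1 has a methyl group, C8 has the bromine.

Now the product, `CC(=O)[N:5]1[N:2](C)[CH2:9][C:1](C)=[C:8]1Br`. What has happened? C9 is joined to C1 and N5 is joined to C8, so a five-membered ring has closed. Two bonds form: C9-C1 is a new bond between carbons, and N5-C8 is a new bond from nitrogen to the carbon that bears bromine. Inside the ring, C9-N2 drops to a single bond, and the former triple bond C1-C8 is drawn as a double bond in the product. The formal charges on N2 and N5 are gone.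

That leaves you with questions that the drawings cannot answer. Do the two new bonds change together or one after the other? Where on the way does the transition state lie? How high is the barrier?

To follow the bonds you need a measure: bond orders are Wiberg bond orders in the IAO basis. You also need a convention for the energies: unless something else is named, an energy here is an electronic energy at B3LYP-D3(BJ)/def2-SVP in the gas phase, and a barrier is counted from the complex of the two partners.

Start near the reactant end and look at the two gaps, the one from C9 to C1 and the one from N5 to C8. In the calculation, 25% into the stretch of the path in which the bonds change, the electronic energy at B3LYP-D3(BJ)/def2-SVP in the gas phase stands at 16.7 kcal/mol above the complex of the two partners; C9-C1 is 2.27 Å long (bond order 0.26), N5-C8 is 2.49 Å long (0.16).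

Where is the top of the hill? The computed path places it close by: the transition state lies at 28% of the stretch of the path in which the bonds change. How is that position to be judged? Here judged by how far the bond changes have come, the transition state is early. At that top the path shows a barrier in electronic energy above the complex of the two partners at B3LYP-D3(BJ)/def2-SVP in the gas phase that comes to 16.8 kcal/mol. On the same geometries, a second level returns a barrier in electronic energy above the complex of the two partners at ωB97M-V/def2-TZVP//B3LYP-D3(BJ)/def2-SVP in the gas phase that comes to 18.9 kcal/mol.

Does the path pause anywhere between the two ends? Followed from end to end, the path has a single stage.

Now watch each new bond on its own clock. For the bond between the carbons, C9-C1 reaches half of its change at 38% of the stretch of the path in which the bonds change. For the bond from nitrogen, N5-C8 reaches half of its change at 58% of that stretch. As for the sequence, along the path N5-C8 lags behind C9-C1.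

Finally go to the product end and look at the same two distances once more, now as ring bonds, along with the energy. There, 97% into the stretch of the path in which the bonds change, the electronic energy at B3LYP-D3(BJ)/def2-SVP in the gas phase stands at 36.8 kcal/mol below the complex of the two partners; C9-C1 is 1.53 Å long (bond order 0.97), N5-C8 is 1.49 Å long (0.96).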